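What does "the barrier" mean for the step `Cl[C:3]#[N+:2][N-:7]c1ccccc1.c1cc(C[C:9]#[CH:8])co1>>Cl[c:3]1[n:2][n:7](-c2ccccc2)[c:9](Cc2ccoc2)[cH:8]1`? Chlorine sits on C3, which is triple-bonded to N2, and N2 bears a formal positive charge. N7 is joined to N2, bears a formal negative charge and carries the phenyl group. In the other partner, C8 is the alkyne end with its hydrogen, while C9 carries a methylene group that links it to a furan ring. C3-C8 forms, and N7-C9 forms. The drawn product holds a five-membered ring with the chlorine, the phenyl group and the furan-bearing methylene group on it.

As drawn, from left to right, this step is a 1,3-dipolar cycloaddition of a nitrile imine to an alkyne.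

The forecaster reasoned that a reactive high-energy dipole and a good alkyne partner should give a low barrier. The forecaster expected a very large release of energy because two pi bonds would be traded for two sigma bonds and an unstable dipole would become a ring.

The level is ωB97M-V/def2-TZVP//B3LYP-D3(BJ)/def2-SVP in the gas phase and the energies are given in electronic energy, unless something else is named; a barrier is counted from the separated molecules. The calculation finds a barrier of 3.2 kcal/mol in electronic energy above the separated molecules at ωB97M-V/def2-TZVP//B3LYP-D3(BJ)/def2-SVP in the gas phase. The blind forecast of 11.0 kcal/mol for the barrier in electronic energy above the separated molecules at ωB97M-V/def2-TZVP//B3LYP-D3(BJ)/def2-SVP in the gas phase lies 7.8 kcal/mol over the calculated value.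

Zero-point energy comes next, and the step stands at a barrier of 3.7 kcal/mol in electronic energy with zero-point energy above the separated molecules at ωB97M-V/def2-TZVP//B3LYP-D3(BJ)/def2-SVP in the gas phase. Enthalpy then gives a barrier of 3.5 kcal/mol in enthalpy above the separated molecules at ωB97M-V/def2-TZVP//B3LYP-D3(BJ)/def2-SVP in the gas phase.

The free energy of activation is the difference in Gibbs free energy between the saddle point and the starting state, the quantity that enters the rate constant. The harmonic treatment gives a barrier of 16.6 kcal/mol in free energy (harmonic, 1 atm) above the separated molecules at ωB97M-V/def2-TZVP//B3LYP-D3(BJ)/def2-SVP in the gas phase. Grimme's treatment of the low modes gives a barrier of 17.8 kcal/mol in free energy (low modes after Grimme, 1 atm) above the separated molecules at ωB97M-V/def2-TZVP//B3LYP-D3(BJ)/def2-SVP in the gas phase. The standard state is the remaining choice, and the harmonic route now gives a barrier of 14.7 kcal/mol in free energy (harmonic, 1 M) above the separated molecules at ωB97M-V/def2-TZVP//B3LYP-D3(BJ)/def2-SVP in the gas phase. The same change on the low-mode route gives a barrier of 15.9 kcal/mol in free energy (low modes after Grimme, 1 M) above the separated molecules at ωB97M-V/def2-TZVP//B3LYP-D3(BJ)/def2-SVP in the gas phase.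

All of these count from the separated molecules. The count can also start from a second zero. From that zero the step has a barrier of 10.3 kcal/mol in electronic energy above the complex of the two partners at ωB97M-V/def2-TZVP//B3LYP-D3(BJ)/def2-SVP in the gas phase. The free-energy count from the same zero gives a barrier of 11.7 kcal/mol in free energy (harmonic, 1 atm) above the complex of the two partners at ωB97M-V/def2-TZVP//B3LYP-D3(BJ)/def2-SVP in the gas phase. Counted from the complex of the two partners the barrier in electronic energy at B3LYP-D3(BJ)/def2-SVP in the gas phase is 8.7 kcal/mol higher than counted from the separated molecules. The depth of the complex is no sharp number here: in a double-zeta basis close partners borrow each other's basis functions, and that lowers both the complex and the transition state by a few kcal/mol against the separated molecules.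

The step leads to the product. The path has a -109.5 kcal/mol reaction energy in electronic energy between the minima at the two ends of the path at ωB97M-V/def2-TZVP//B3LYP-D3(BJ)/def2-SVP in the gas phase. The geometry method gives a -104.2 kcal/mol reaction energy in electronic energy between the minima at the two ends of the path at B3LYP-D3(BJ)/def2-SVP in the gas phase. The step also has a -117.5 kcal/mol reaction energy in electronic energy between the separate, relaxed molecules of the two sides at ωB97M-V/def2-TZVP//B3LYP-D3(BJ)/def2-SVP in the gas phase. The blind forecast of -72.0 kcal/mol for the reaction energy in electronic energy between the separate, relaxed molecules of the two sides at ωB97M-V/def2-TZVP//B3LYP-D3(BJ)/def2-SVP in the gas phase lies 45.5 kcal/mol over the calculated value.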